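`c1coc([C:4](/[CH:2]=[CH:6]/CCC[CH:7]=[CH2:1])=[CH2:3])c1`

Study notes, tether case. C4 carries the furan ring and a methylene end, C3, joined to it by a double bond. C4 is also bonded to C2, and C2 is joined by a double bond to C6. From C6 a chain of three methylene groups runs to C7, and C7 is joined by a double bond to C1, the other methylene end. The whole step as drawn: `c1coc([C:4](/[CH:2]=[CH:6]/CCC[CH:7]=[CH2:1])=[CH2:3])c1>>c1coc([C:4]2=[CH:2][C@@H:6]3CCC[C@@H:7]3[CH2:1][CH2:3]2)c1`.

As drawn, from left to right, this step is an intramolecular Diels-Alder reaction.

Two bonds form, C6-C7 and C3-C1. The drawn product has a five-membered ring fused to a six-membered ring. C2-C4 rises to a double bond, while C6-C2 drops to a single bond, C4-C3 drops to a single bond and C7-C1 drops to a single bond.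

From the structures alone the forecaster reasoned that the plain terminal alkene and the mild furan substituent offered no real activation. It expected the tether and the new ring fusion to add to the barrier. It reasoned that the tether would pull C7 toward C6 long before C1 reached C3. It argued that C6-C7 would close the smaller ring, so that bond should change before C3-C1. Both bonds were expected to form in one continuous motion with no intermediate, so the path should run in one stage. The forecaster judged the ring closure moderately exothermic, so the transition state should sit central on the path.

Now the calculation. Energies are given in electronic energy at B3LYP-D3(BJ)/def2-SVP in the gas phase, unless something else is named, and a barrier is counted from the minimum at the reactant end of the path, and by bond order is meant the Wiberg bond order in the IAO basis, by charge the IAO charge.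

Where does the transition state lie? The transition state comes at 42% of the stretch of the path in which the bonds change. The blind forecast that the transition state would be central does not hold: judged by how far the bond changes have come, the transition state is early.

How high is the climb? The calculation gives a barrier in electronic energy above the minimum at the reactant end of the path at B3LYP-D3(BJ)/def2-SVP in the gas phase that comes to 18.3 kcal/mol. Beside it stands a barrier in electronic energy above the minimum at the reactant end of the path at ωB97M-V/def2-TZVP//B3LYP-D3(BJ)/def2-SVP in the gas phase that comes to 24.1 kcal/mol. As for the height of the climb, the blind forecast of 25.0 kcal/mol for the barrier in electronic energy above the minimum at the reactant end of the path at B3LYP-D3(BJ)/def2-SVP in the gas phase was 6.7 kcal/mol too high.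

Now watch C6-C7 and C3-C1: 49% into the stretch of the path in which the bonds change, the electronic energy at B3LYP-D3(BJ)/def2-SVP in the gas phase stands at 17.5 kcal/mol above the minimum at the reactant end of the path; C6-C7 is 2.34 Å long (bond order 0.36), C3-C1 is 2.05 Å long (0.55). Back to C3-C1 and C6-C7: 99% into that stretch the energy stands at -25.3 kcal/mol; C6-C7 is 1.73 Å long (bond order 0.90), C3-C1 is 1.57 Å long (0.98).

The point at 99% of that stretch is not the path's end: its energy stands 13.1 kcal/mol above the minimum at the product end of the path. The step has a reaction energy of -38.4 kcal/mol in electronic energy between the minima at the two ends of the path at B3LYP-D3(BJ)/def2-SVP in the gas phase.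

Do C6-C7 and C3-C1 change together or one after the other? C3-C1 is half changed at 46% of the stretch of the path in which the bonds change, and C6-C7 is half changed at 57% of that stretch. C3-C1 is further along than C6-C7 at the transition state. On the sequence, the blind forecast that C6-C7 would change before C3-C1 along the path has the numbers leaning against it: they put C3-C1 ahead, though not by enough on every measure for a firm call.

How many stages does the path run in? The forecast that the path would run in one stage holds: the path runs in one stage.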